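`Cc1cc(-c2ccccn2)c[n:6][c:2]1[N:8]=[N+:9]=[N-:4]`

Look at C2: it carries the azide chain N8, N9, N4 and sits directly beside the ring nitrogen N6. The ring carbon on the other side of C2 bears a methyl group, and a pyridyl group stands on the ring carbon two bonds from N6. What do you have on the page? The drawn reaction is `Cc1cc(-c2ccccn2)c[n:6][c:2]1[N:8]=[N+:9]=[N-:4]>>Cc1cc(-c2ccccn2)c[n:6]2[c:2]1[n:8][n:9][n:4]2`.

As drawn, from left to right, this step is an azide-tetrazole ring closure.

One bond forms: N6-N4 closes, and the end of the azide chain joins the ring nitrogen. The product carries a new five-membered ring fused to the pyridine ring.

What would you expect from these structures alone? The forecaster reasoned that the barrier would come mostly from bending the azide unit and from what the pyridine ring would give up as N6 used its lone pair. It expected the mild donation of the methyl group and the weak pull of the pyridyl group to roughly cancel. The forecaster reasoned that the new sigma bond and the stabilization of the five-membered ring would compete with the lost delocalization of the azide and a positive charge at the bridgehead nitrogen. It expected the gas phase to leave the two forms close, with the cyclic form ahead in electronic energy.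

How high is the climb, then? Unless the sentence names something else, read every energy as electronic energy at ωB97M-V/def2-TZVP on geometries from B3LYP-D3(BJ)/def2-SVP in the gas phase and every barrier as measured from the reactant at its lowest located minimum. The calculation finds a barrier of 19.6 kcal/mol in electronic energy above the reactant at its lowest located minimum at ωB97M-V/def2-TZVP//B3LYP-D3(BJ)/def2-SVP in the gas phase. The blind forecast of 24.0 kcal/mol for the barrier in electronic energy above the reactant at its lowest located minimum at ωB97M-V/def2-TZVP//B3LYP-D3(BJ)/def2-SVP in the gas phase lies 4.4 kcal/mol over the calculated value.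

Now change the kind of energy. Your first stop is a barrier of 19.0 kcal/mol in electronic energy with zero-point energy above the reactant at its lowest located minimum at ωB97M-V/def2-TZVP//B3LYP-D3(BJ)/def2-SVP in the gas phase. Your next stop is a barrier of 18.5 kcal/mol in enthalpy above the reactant at its lowest located minimum at ωB97M-V/def2-TZVP//B3LYP-D3(BJ)/def2-SVP in the gas phase.

What is the free energy of activation? It is the full cost of reaching the saddle point, with the heat term and the entropy term both counted. Here you reach a barrier of 19.6 kcal/mol in free energy (harmonic, 1 atm) above the reactant at its lowest located minimum at ωB97M-V/def2-TZVP//B3LYP-D3(BJ)/def2-SVP in the gas phase. Handle the low modes the other way and you have a barrier of 19.5 kcal/mol in free energy (low modes after Grimme, 1 atm) above the reactant at its lowest located minimum at ωB97M-V/def2-TZVP//B3LYP-D3(BJ)/def2-SVP in the gas phase. Change the standard state and you read a barrier of 19.6 kcal/mol in free energy (harmonic, 1 M) above the reactant at its lowest located minimum at ωB97M-V/def2-TZVP//B3LYP-D3(BJ)/def2-SVP in the gas phase, and beside it a barrier of 19.5 kcal/mol in free energy (low modes after Grimme, 1 M) above the reactant at its lowest located minimum at ωB97M-V/def2-TZVP//B3LYP-D3(BJ)/def2-SVP in the gas phase.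

What about other levels of theory? Keeping the structures of the saddle point and of the minima on both sides as B3LYP-D3(BJ)/def2-SVP gave them, the barrier in electronic energy above the reactant at its lowest located minimum in the gas phase is 19.9 kcal/mol at B3LYP-D3(BJ)/def2-SVP, 17.3 kcal/mol at B3LYP-D3(BJ)/6-31G(d), 20.8 kcal/mol at M06-2X/6-31G(d), 21.2 kcal/mol at ωB97X-D/def2-TZVP and 19.6 kcal/mol at ωB97M-V/def2-TZVP. Take each against the level of the geometries. To begin with, from B3LYP-D3(BJ)/def2-SVP to B3LYP-D3(BJ)/6-31G(d)//B3LYP-D3(BJ)/def2-SVP the barrier, counted from the reactant at its lowest located minimum, falls by 2.6 kcal/mol; both barriers are in electronic energy in the gas phase. Next, from B3LYP-D3(BJ)/def2-SVP to M06-2X/6-31G(d)//B3LYP-D3(BJ)/def2-SVP the barrier, counted from the reactant at its lowest located minimum, moves by 0.9 kcal/mol: the two values count as about the same; both barriers are in electronic energy in the gas phase. And from B3LYP-D3(BJ)/def2-SVP to ωB97X-D/def2-TZVP//B3LYP-D3(BJ)/def2-SVP the barrier, counted from the reactant at its lowest located minimum, rises by 1.3 kcal/mol; both barriers are in electronic energy in the gas phase.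

Now surround the molecule with a continuum. Going from the gas phase to a conductor-like polarizable continuum model of toluene at B3LYP-D3(BJ)/def2-SVP, in electronic energy, moves the barrier, counted from the reactant at its lowest located minimum, by 0.5 kcal/mol: the two values count as about the same. Then, going from the gas phase to the SMD (solvation model based on density) continuum model of toluene at B3LYP-D3(BJ)/def2-SVP, in electronic energy, lowers the barrier, counted from the reactant at its lowest located minimum, by 1.1 kcal/mol. Finally, going from the gas phase to the SMD (solvation model based on density) continuum model of acetonitrile at B3LYP-D3(BJ)/def2-SVP, in electronic energy, lowers the barrier, counted from the reactant at its lowest located minimum, by 1.8 kcal/mol.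

Where does the step lead? The step shows a reaction energy that comes to 0.6 kcal/mol in electronic energy between the minima at the two ends of the path at B3LYP-D3(BJ)/def2-SVP in the gas phase. It reaches a reaction energy that comes to -5.4 kcal/mol in electronic energy between the minima at the two ends of the path at ωB97M-V/def2-TZVP//B3LYP-D3(BJ)/def2-SVP in the gas phase. It comes with a reaction energy that comes to -5.6 kcal/mol in electronic energy between the reactant and the product, each at its lowest located minimum at ωB97M-V/def2-TZVP//B3LYP-D3(BJ)/def2-SVP in the gas phase. The blind forecast of -5.0 kcal/mol for the reaction energy in electronic energy between the reactant and the product, each at its lowest located minimum at ωB97M-V/def2-TZVP//B3LYP-D3(BJ)/def2-SVP in the gas phase lies 0.6 kcal/mol over the calculated value and counts as a hit.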